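In `[CH2:6]=[S+:5][O-:2].CC(=O)[C:3]#[CH:4]>>CC(=O)[C:3]1=[CH:4][O:2][S:5][CH2:6]1` the bonds to be made are C6-C3 and O2-C4. The step drawn here, read from left to right, is a 1,3-dipolar cycloaddition of a sulfine (a thiocarbonyl oxide) to an alkyne. The sulfine `[CH2:6]=[S+:5][O-:2]` is a chain of three atoms: C6 is a methylene carbon doubly bonded to S5, S5 carries the formal positive charge, and O2, singly bonded to S5, carries the formal negative charge. The alkyne `[CH:4]#[C:3]C(C)=O` has the triple bond C3-C4; C4 bears one hydrogen and C3 bears an acetyl group. In the product `CC(=O)[C:3]1=[CH:4][O:2][S:5][CH2:6]1` the new bond C6-C3 joins the methylene carbon to the carbon with the acetyl group, and the new bond O2-C4 joins the oxygen to the carbon with the hydrogen. The ring has five atoms, namely one oxygen, one sulfur and three carbons, and carries no formal charge. No drawn bond is lost outright: C6-S5 drops to a single bond, and C3-C4 drops to a double bond. Reaction energies are differences between the separate, relaxed molecules of the two sides; both levels are run on one set of geometries, from B3LYP-D3(BJ)/def2-SVP; all energies are electronic energies in the gas phase. From B3LYP/def2-SVP to B3LYP-D3(BJ)/def2-SVP this step's reaction energy goes from -68.4 kcal/mol to -74.1 kcal/mol; the shift is -5.7 kcal/mol. For this class (679 counted steps), the same change of level shifts the reaction energy by -8.7 kcal/mol in the median, by -10.6 kcal/mol to -6.5 kcal/mol in eight of ten; this step, one of those counted, lies over that span. On a further step of the class, the estimate of the reaction energy at B3LYP-D3(BJ)/def2-SVP is the value at B3LYP/def2-SVP less 8.7 kcal/mol, give or take 2.2 kcal/mol, that span's farthest reach from its median; what the margin covers is the shift's spread among the counted steps, not the error of either level. For this step the rule yields -68.4 kcal/mol less 8.7 kcal/mol, that is -77.1 kcal/mol; the calculation at B3LYP-D3(BJ)/def2-SVP has -74.1 kcal/mol, a gap of 3.0 kcal/mol, outside the margin. The def2-SVP basis is too small for the bonds of oxidised sulfur. B3LYP-D3(BJ)/def2-SVP puts this step's reaction energy too low: on the same geometries ωB97M-V/def2-TZVP gives -59.6 kcal/mol.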